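`C[c:8]1[c:7](N)[cH:3][nH][c:6]1C`

The bonds to make and rewrite, by label, are C6-C3, C7-C3, C7-C8 and C6-C8 in `C[c:8]1[c:7](N)[cH:3][nH][c:6]1C>>C[C:8]1=[C:7](N)[CH:3]2N[C:6]12C`. In this step a carbon-carbon bond forms, an aromatic carbon-carbon bond becomes a double bond, two aromatic carbon-carbon bonds become single bonds and two aromatic carbon-nitrogen bonds become single bonds; the steps of its class, steps that start from one molecule, taken from two public data sets and computed anew, all share this pattern of bonds between the same elements. The class takes in which changing bonds share an atom and leaves out all else in a structure; in size the members go up to 9 non-hydrogen atoms. The reactant is a pyrrole, a five-membered aromatic ring of four carbons and one nitrogen, and the nitrogen carries a hydrogen. Around the ring, C3 bears a hydrogen and is bonded to the nitrogen, C7 bears an amino group, C8 bears a methyl group, and C6 bears a methyl group and is bonded to the nitrogen. C3 and C6 are the two carbons flanking the nitrogen, and the reactant has no bond between them. C6-C3 forms between these two atoms. C7-C3 drops to a single bond, C6-C8 drops to a single bond, and C7-C8 rises to a double bond. The product has two fused rings: a three-membered ring of two carbons and one nitrogen shares an edge with a four-membered carbon ring. That shared edge is C6-C3. C3 now bears its hydrogen, the nitrogen, C7 and C6, and C6 bears its methyl group, the nitrogen, C8 and C3. The double bond C7-C8 carries the amino group on C7 and the methyl group on C8. On geometries from B3LYP-D3(BJ)/def2-SVP throughout: electronic energies in the gas phase, with barriers from the minimum at the reactant end of the path. Between B3LYP-D3(BJ)/def2-SVP and ωB97M-V/def2-TZVP this step's barrier moves by -2.7 kcal/mol: from 96.6 kcal/mol to 93.9 kcal/mol. Its class, 60 steps computed alike, has a median of -2.7 kcal/mol for that change, with eight of ten from -3.5 kcal/mol to -1.8 kcal/mol: this step lies inside that span. For a next step of this class computed alike: add the class's median to the barrier at B3LYP-D3(BJ)/def2-SVP and allow for 0.9 kcal/mol: in eight of ten or more of these steps the sum lay that near the barrier at ωB97M-V/def2-TZVP. If nothing is added, this step's barrier at B3LYP-D3(BJ)/def2-SVP is 2.7 kcal/mol off the one at ωB97M-V/def2-TZVP; adding the median gives 93.9 kcal/mol and leaves 0.0 kcal/mol: within the allowance. This step is itself among the 60 steps counted.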